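We start at the reactant end of the path, with the two partners written up on the board and the labels beside them: `C[C-:7](C)[N+:3]#[C:1]c1ccccc1.C[N:6]=[CH2:8]>>C[C:7]1(C)[N:3]=[C:1](c2ccccc2)[CH2:8][N:6]1C`. As drawn, from left to right, this step is a 1,3-dipolar cycloaddition of a nitrile ylide to an imine. We take it slowly, atom by atom, and read the left side of the arrow. On the partner with the phenyl group, C7 carries two methyl groups and the formal negative charge. C7 is bonded to N3, which carries the formal positive charge, and a triple bond joins N3 to C1, where the phenyl group sits. On the other partner, N6 bears a methyl group and is doubly bonded to C8, a methylene end with two hydrogens.

Now the right side. The drawn product holds a ring of five atoms. Going round it, we meet C7, N3, C1, C8 and N6, and then C7 again. Two bonds form: C1-C8 forms between the methylene end and the carbon that bears the phenyl group, and C7-N6 forms and closes the ring. C8-N6 drops to a single bond. A double bond joins N3 to C1 on this side of the arrow. Both methyl groups stay on C7, which now bears N3 and N6 as well. The phenyl group stays on C1, and C8 now stands between C1 and N6, with its two hydrogens.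

The numbers ahead need a convention: energies are given in electronic energy at B3LYP-D3(BJ)/def2-SVP in the gas phase and a barrier is counted from the complex of the two partners, unless something else is named. A second convention concerns the bonds: bond orders are Wiberg bond orders in the IAO basis.

Our eyes go to C1 and C8, and to C7 and N6. In the calculation, at 1% of the stretch of the path in which the bonds change, the electronic energy at B3LYP-D3(BJ)/def2-SVP in the gas phase is 3.0 kcal/mol above the complex of the two partners, with C1-C8 at 2.68 Å (bond order 0.10), C7-N6 at 2.85 Å (0.05).

Where does the transition state lie? The transition state comes at 39% of the stretch of the path in which the bonds change.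

How high is the climb to it? The climb comes out as a barrier that comes to 5.4 kcal/mol above the complex of the two partners, in electronic energy at B3LYP-D3(BJ)/def2-SVP in the gas phase. Beside it stands a barrier that comes to 7.1 kcal/mol above the complex of the two partners, in electronic energy at ωB97M-V/def2-TZVP//B3LYP-D3(BJ)/def2-SVP in the gas phase.

How far have the two forming bonds come at that point? At the transition state the two forming bonds stand, on average, at 22% of their change in bond order; under 40% counts as early and over 60% as late, so it is early; the per cent of the stretch measures something else, the place on the way.

Along the path the bonds change in one stage.

Then we look again at C1-C8 and C7-N6, and at the energy there. On the computed path, at 51% of the stretch of the path in which the bonds change, the electronic energy at B3LYP-D3(BJ)/def2-SVP in the gas phase is 4.2 kcal/mol above the complex of the two partners, with C1-C8 at 2.14 Å (bond order 0.45), C7-N6 at 2.34 Å (0.29).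

From the point at 51% of that stretch the energy has 62.5 kcal/mol yet to fall to the minimum at the product end of the path. The calculation finds a reaction energy of -58.3 kcal/mol between the minima at the two ends of the path, in electronic energy at B3LYP-D3(BJ)/def2-SVP in the gas phase.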